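Exam question: how high is the barrier of the step `C[N-:9][N+:6]#[C:8]C(F)(F)F.COC[CH:3]=[CH2:7]>>COC[C@H:3]1[N:9](C)[N:6]=[C:8](C(F)(F)F)[CH2:7]1`, and how does that number change with the kind of energy quoted?

Answer: start with the groups on the reacting atoms. A methyl group sits on N9, N6 links N9 to C8, and a trifluoromethyl group sits on C8. N9 bears the formal negative charge and N6 the formal positive one. On the alkene, C3 carries a methoxymethyl group, and C7 is the unsubstituted methylene end. The step drawn here, read from left to right, is a 1,3-dipolar cycloaddition of a nitrile imine to an alkene. The bonds C8-C7 and N9-C3 form, and C7-C3 drops to a single bond. The product holds a five-membered ring of C3, N9, N6, C8 and C7.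

From the structures one would expect the trifluoromethyl group to pull electron density out of the dipole and to lower its empty orbital. That should make the dipole react readily with an ordinary alkene. The forecaster reasoned that nitrile imines were reactive dipoles of high energy. The barrier should then not be a high one. The forecaster reasoned that a high-energy triple bond and the alkene's double bond would give way to two new single bonds and a carbon-nitrogen double bond. The reaction energy should therefore be strongly negative.

Barriers are counted from the separated molecules; unless something else is named they are given in electronic energy, in the gas phase, at ωB97M-V/def2-TZVP//B3LYP-D3(BJ)/def2-SVP. The calculation gives a 5.8 kcal/mol barrier in electronic energy above the separated molecules at ωB97M-V/def2-TZVP//B3LYP-D3(BJ)/def2-SVP in the gas phase. The blind forecast of 12.0 kcal/mol for the barrier in electronic energy above the separated molecules at ωB97M-V/def2-TZVP//B3LYP-D3(BJ)/def2-SVP in the gas phase came out 6.2 kcal/mol too high.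

Now the kinds of energy, taken one at a time. Zero-point energy comes first, with a 7.0 kcal/mol barrier in electronic energy with zero-point energy above the separated molecules at ωB97M-V/def2-TZVP//B3LYP-D3(BJ)/def2-SVP in the gas phase. Enthalpy gives a 6.5 kcal/mol barrier in enthalpy above the separated molecules at ωB97M-V/def2-TZVP//B3LYP-D3(BJ)/def2-SVP in the gas phase. Going from electronic energy to free energy (harmonic, 1 atm) at B3LYP-D3(BJ)/def2-SVP in the gas phase raises the barrier, counted from the separated molecules, by 14.2 kcal/mol. The barrier itself stands at a 20.0 kcal/mol barrier in free energy (harmonic, 1 atm) above the separated molecules at ωB97M-V/def2-TZVP//B3LYP-D3(BJ)/def2-SVP in the gas phase.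

The treatment of low modes after Grimme gives each vibration an entropy between that of a harmonic oscillator and that of a free rotor, the closer to the rotor the softer the vibration, and it leaves zero-point energy and enthalpy harmonic. With that treatment the calculation has a 20.6 kcal/mol barrier in free energy (low modes after Grimme, 1 atm) above the separated molecules at ωB97M-V/def2-TZVP//B3LYP-D3(BJ)/def2-SVP in the gas phase.

The standard state is the remaining choice. The harmonic treatment then has an 18.1 kcal/mol barrier in free energy (harmonic, 1 M) above the separated molecules at ωB97M-V/def2-TZVP//B3LYP-D3(BJ)/def2-SVP in the gas phase. The low-mode treatment has an 18.7 kcal/mol barrier in free energy (low modes after Grimme, 1 M) above the separated molecules at ωB97M-V/def2-TZVP//B3LYP-D3(BJ)/def2-SVP in the gas phase.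

What remains is where the step leads. The path has a -65.7 kcal/mol reaction energy in electronic energy between the minima at the two ends of the path at B3LYP-D3(BJ)/def2-SVP in the gas phase. The same path has a -71.2 kcal/mol reaction energy in electronic energy between the minima at the two ends of the path at ωB97M-V/def2-TZVP//B3LYP-D3(BJ)/def2-SVP in the gas phase. The two sides have a -76.8 kcal/mol reaction energy in electronic energy between the separate, relaxed molecules of the two sides at ωB97M-V/def2-TZVP//B3LYP-D3(BJ)/def2-SVP in the gas phase. The blind forecast of -48.0 kcal/mol for the reaction energy in electronic energy between the separate, relaxed molecules of the two sides at ωB97M-V/def2-TZVP//B3LYP-D3(BJ)/def2-SVP in the gas phase came out 28.8 kcal/mol too high.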